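For the step `CC(=O)OC[C:9](=[C:1]=[O:5])[C:6](C)=[O:8].C[C:10]#[C:3]C>>CC(=O)OC[c:9]1[c:1](=[O:5])[c:3](C)[c:10](C)[o:8][c:6]1C`, which bonds change between which atoms, what stands at the reacting atoms, and how far along its path does the saddle point lie?

Two new bonds have to be made, O8-C10 and C1-C3. Alongside them, C6-C9 rises to a double bond, O8-C6 drops to a single bond, C9-C1 drops to a single bond, and C10-C3 drops from a triple to a double bond. As drawn, from left to right, this step is a [4+2] cycloaddition of an alpha-oxoketene with an alkyne to a 4H-pyran-4-one.

The alpha-oxoketene `CC(=O)OC[C:9](=[C:1]=[O:5])[C:6](C)=[O:8]` holds its ketene unit in C9, C1 and O5: C9 is double-bonded to C1, and C1 is double-bonded to O5. C9 also carries the acetyl carbon C6, which bears a methyl group and the oxygen O8, and an acetoxymethyl group, attached through its methylene carbon. C9 carries no hydrogen. The atoms O8, C6, C9 and C1 make a chain of four, with a double bond at each end of it and a single bond between C6 and C9. O8 and C1 are the two ends of that chain, and they are the atoms that take up the alkyne.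

The alkyne `C[C:10]#[C:3]C` has C10 and C3 joined by a triple bond, and each of these two carbons bears one methyl group, so both ends of the triple bond carry the same group. O8 ends up on C10, and C1 ends up on C3. As drawn, no bond breaks outright: apart from the two new bonds, every drawn change is one of bond order. The ester of the acetoxymethyl group takes no part, for none of its bonds is among those that change.

The product `CC(=O)OC[c:9]1[c:1](=[O:5])[c:3](C)[c:10](C)[o:8][c:6]1C` has a six-membered ring with one oxygen atom in it. Going round from the ring oxygen O8, one passes C6, C9, C1, C3 and C10, and C10 closes back onto O8. O5 is drawn double-bonded to C1 on both sides of the step. Every ring carbon of the product carries a substituent: a methyl group on each of C3, C6 and C10, the acetoxymethyl group on C9, and O5 on C1.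

Energies are electronic, at B3LYP-D3(BJ)/def2-SVP in the gas phase, counted from the complex of the two partners; how far a bond has come means the share made of its change in Wiberg bond order between the path's two ends. 23.0 kcal/mol is the barrier, -51.0 kcal/mol the reaction energy. The saddle point has O8-C10 at 2.40 Å (bond order 0.10) and C1-C3 at 1.90 Å (bond order 0.45). At the saddle point the two forming bonds have come 26% of their way on the mean; its class, 102 steps computed alike, has a median of 24%, with eight of ten from 15% to 27%: this step lies at the upper edge of that span, within a point of its end. Halved at the median of their reaction energies, -58.8 kcal/mol, these steps show a median of 21% at the saddle points of the more downhill half and of 26% in the other half: in this class the bonds have come less far at the saddle points of the more downhill steps; this step is of the less downhill half. Three classes, computed alike and ordered by their median reaction energies, each with that median and, behind it, the median of how far the bonds have come at its saddle points: this step's class, 102 steps: -58.8 kcal/mol, 24%; a Claisen-type [3,3]-sigmatropic rearrangement of an allyl vinyl or allyl aryl ether, sulfide or amine, 2,118 steps: -16.3 kcal/mol, 44%; a loss of dihydrogen from a five-membered ring (a 1,4-elimination across the ring), 159 steps: +9.0 kcal/mol, 47%. Of every 100 steps of this step's class 0 have the bond in O8-C10's place further along at the saddle point, 81 the one in C1-C3's place, and in 19 the two are level or no call can be made; in this step C1-C3 is the further along. Within 9 points of the median of this step's class: there lie eight of ten or more of its steps, and so much a next step of the class has to allow for; less far the more downhill that next step is.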